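Groups at the reacting atoms, read off the drawing: `[CH:2]#[N+:9][CH2-:1].C[C:8](C=O)=[CH2:3]>>C[C@:8]1(C=O)[CH2:1][N:9]=[CH:2][CH2:3]1`. The step drawn here, read from left to right, is a 1,3-dipolar cycloaddition of a nitrile ylide to an alkene. C8 of the alkene `C[C:8](C=O)=[CH2:3]` carries a methyl group and an aldehyde group, and its partner across the double bond, C3, is a methylene end with two hydrogens. The nitrile ylide `[CH:2]#[N+:9][CH2-:1]` is a chain of three heavy atoms: C2 at one end bears one hydrogen and is triple-bonded to N9, which has the formal plus charge, and C1 at the other end is a methylene carbon with the formal minus charge. The product `C[C@:8]1(C=O)[CH2:1][N:9]=[CH:2][CH2:3]1` has no formal charges. It is a cyclic imine, a five-membered ring with one nitrogen. New on the product side are C2-C3 and C1-C8. No bond breaks as drawn. C3-C8 drops to a single bond, and the triple bond at N9 is a double bond to C2 in the product. C8 is drawn as a stereocentre there, with four different neighbours. Both levels are run on one set of geometries, from B3LYP-D3(BJ)/def2-SVP; the comparison is of electronic energies in the gas phase; each reaction energy is taken between the separate, relaxed molecules of the two sides. For this step the calculation gives a reaction energy of -69.3 kcal/mol at M06-2X/def2-TZVP and of -72.7 kcal/mol at ωB97M-V/def2-TZVP: the reaction energy shifts by -3.4 kcal/mol. Within the class, over 262 counted steps, the shift has a median of -3.8 kcal/mol, eight of ten from -4.3 kcal/mol to -3.4 kcal/mol; among those counted, this step lies at the upper end of that span. Given a further step of the class, the reaction energy at ωB97M-V/def2-TZVP is estimated as the one at M06-2X/def2-TZVP less 3.8 kcal/mol, give or take 0.5 kcal/mol (how far that span reaches from its median); the margin tells how well the one level can stand in for the other in this class, not how accurate either is. Applied to this step, the rule turns -69.3 kcal/mol into -73.1 kcal/mol (less 3.8 kcal/mol); the value computed at ωB97M-V/def2-TZVP is -72.7 kcal/mol; the difference, 0.4 kcal/mol, is inside the margin.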